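Start with the bonds, and keep the drawing in front of you: `CC(C)O[C:5](=[CH2:2])[N-:6][N+:3]#[C:7]c1ccccc1>>CC(C)O[C:5]1=[N:6][N:3]=[C:7](c2ccccc2)[CH2:2]1`. Which bond is new? C7-C2 forms, and it closes the ring. Which other bonds change? C5-C2 drops to a single bond, and N6-C5 rises to a double bond. C7-N3 stands as a triple bond on the left and as a double bond on the right. Now read the charges as drawn: N6 carries a formal minus, N3 a formal plus, and the right-hand side carries none. The isopropoxy group stays on C5 and the phenyl group stays on C7. What you end with is a five-membered ring.

As drawn, from left to right, this step is a 1,5-electrocyclisation of an N-vinyl nitrile imine.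

What do you want to know about this step? How high is its barrier? From where do you count that barrier? Does the number move when you keep the geometries and change the method? And where does the step end up? You need a convention for any of this, and here it is: unless something else is named, an energy here is an electronic energy at ωB97M-V/def2-TZVP on geometries from B3LYP-D3(BJ)/def2-SVP in the gas phase, and a barrier is counted from the reactant at its lowest located minimum.

How high, then? The calculation gives an 11.7 kcal/mol barrier in electronic energy above the reactant at its lowest located minimum at ωB97M-V/def2-TZVP//B3LYP-D3(BJ)/def2-SVP in the gas phase.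

From where is that counted? You have a second starting point, the minimum at the reactant end of the path. Counted from there, the same saddle point carries an 11.3 kcal/mol barrier in electronic energy above the minimum at the reactant end of the path at ωB97M-V/def2-TZVP//B3LYP-D3(BJ)/def2-SVP in the gas phase.

Now turn to the method. You keep the same structures and you swap only the way the energy is evaluated. With the saddle point and the minima on both sides kept as optimised at B3LYP-D3(BJ)/def2-SVP, the barrier in electronic energy above the reactant at its lowest located minimum in the gas phase comes to 14.6 kcal/mol at B3LYP-D3(BJ)/def2-SVP, 12.2 kcal/mol at B3LYP-D3(BJ)/6-31G(d), 15.2 kcal/mol at PBE0-D3(BJ)/def2-SVP, 14.1 kcal/mol at ωB97X-D/def2-TZVP and 11.7 kcal/mol at ωB97M-V/def2-TZVP.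

How far does each one move from the level that produced the geometries? Going from B3LYP-D3(BJ)/def2-SVP to B3LYP-D3(BJ)/6-31G(d)//B3LYP-D3(BJ)/def2-SVP, in electronic energy in the gas phase, lowers the barrier, counted from the reactant at its lowest located minimum, by 2.4 kcal/mol. Next, going from B3LYP-D3(BJ)/def2-SVP to PBE0-D3(BJ)/def2-SVP//B3LYP-D3(BJ)/def2-SVP, in electronic energy in the gas phase, moves the barrier, counted from the reactant at its lowest located minimum, by 0.6 kcal/mol, which counts as about the same. And going from B3LYP-D3(BJ)/def2-SVP to ωB97X-D/def2-TZVP//B3LYP-D3(BJ)/def2-SVP, in electronic energy in the gas phase, moves the barrier, counted from the reactant at its lowest located minimum, by 0.5 kcal/mol, which counts as about the same.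

Where does the step lead? The ring closure has a reaction energy of -45.8 kcal/mol in electronic energy between the minima at the two ends of the path at B3LYP-D3(BJ)/def2-SVP in the gas phase. The same step has a reaction energy of -56.5 kcal/mol in electronic energy between the minima at the two ends of the path at ωB97M-V/def2-TZVP//B3LYP-D3(BJ)/def2-SVP in the gas phase.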